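The reactant end of the path holds two molecules, which the reaction as drawn joins into one: `CC[N+:5](=[CH2:1])[O-:6].C/[CH:3]=[CH:2]/C1OCCO1>>CC[N:5]1[CH2:1][C@H:2](C2OCCO2)[C@@H:3](C)[O:6]1`. As drawn, from left to right, this step is a 1,3-dipolar cycloaddition of a nitrone to an alkene. In the nitrone, C1 is a methylene end doubly bonded to N5, and N5 also carries O6 and an ethyl group. In the alkene, C2 and C3 are doubly bonded and each keeps one hydrogen. C3 bears a methyl group and C2 bears a cyclic acetal, and the two groups are drawn trans across the double bond.

The labels show which ends meet: C1 of the nitrone goes to C2 of the alkene, and O6 goes to C3. Two bonds form, C1-C2 and O6-C3. C1-N5 drops to a single bond, and C2-C3 drops to a single bond. N5-O6 is drawn single on both sides of the reaction. Read round the new ring, the atoms run N5, C1, C2, C3, O6 and back to N5, so N5-O6 ends up as a ring bond. The ethyl group stays on N5, the acetal on C2 and the methyl group on C3, and both C2 and C3 are stereocentres as drawn in the product. At the transition state the reacting atoms form a ring of five atoms, in the exo arrangement, with the methyl group as the reference group.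

The level is B3LYP-D3(BJ)/def2-SVP in the gas phase, the energies are given in electronic energy and a barrier is counted from the complex of the two partners, unless something else is named. The bond orders are of Wiberg's kind, in the IAO basis and the charges are IAO charges. Two pairs of atoms carry the reaction: C1 with C2, and O6 with C3. At 25% of the stretch of the path in which the bonds change, the electronic energy at B3LYP-D3(BJ)/def2-SVP in the gas phase is 9.1 kcal/mol above the complex of the two partners, with C1-C2 at 2.47 Å (bond order 0.13), O6-C3 at 2.36 Å (0.14).

Where does the transition state lie? The transition state comes at 49% of the stretch of the path in which the bonds change. How high is it? The climb to this saddle point comes out as a 13.2 kcal/mol barrier at B3LYP-D3(BJ)/def2-SVP in the gas phase, in electronic energy, above the complex of the two partners. Beside it stands a 16.1 kcal/mol barrier at ωB97M-V/def2-TZVP//B3LYP-D3(BJ)/def2-SVP in the gas phase, in electronic energy, above the complex of the two partners. How far have the bond changes come at this saddle point? Judged by how far the bond changes have come at the transition state, 38% on average (under 40% early, over 60% late), the transition state is early; the per cent of the stretch says where it lies on the way, which is another measure. Along the path the bonds change in one stage.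

The two new bonds, C1-C2 and O6-C3, are the place to look again. At 97% of the stretch of the path in which the bonds change, the electronic energy at B3LYP-D3(BJ)/def2-SVP in the gas phase is 14.7 kcal/mol below the complex of the two partners, with C1-C2 at 1.60 Å (bond order 0.93), O6-C3 at 1.60 Å (0.84). At 97% of that stretch the path is not yet at its end: the energy there lies 9.8 kcal/mol above the minimum at the product end of the path. The calculation gives a reaction energy of -24.5 kcal/mol at B3LYP-D3(BJ)/def2-SVP in the gas phase, in electronic energy, between the minima at the two ends of the path.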